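`N#C[C@H]1C[CH2:8][O:6]1`

Let us start with the bonds. Two bonds to hydrogen on one carbon, C8-H8a and C8-H8b, break, and one new bond, H8a-H8b, forms between the two hydrogens that leave. We draw the reactant as `N#C[C@H]1C[CH2:8][O:6]1`: a four-membered ring that holds the oxygen O6, with the cyano group on the ring carbon on the other side of O6, and C8 as the methylene carbon bonded to O6. The whole step is `N#C[C@H]1C[CH2:8][O:6]1>>[H][H].N#C[C@H]1C[C-:8]=[O+:6]1`. On the product side we have dihydrogen, `[H][H]`, and what is left of the ring, `N#C[C@H]1C[C-:8]=[O+:6]1`. There C8 carries no hydrogen, it is drawn with a negative formal charge, and O6 is drawn with a positive one. Between them, C8-O6 rises to a double bond in the drawing. The cyano group and the stereocentre that bears it stand unchanged on both sides of the arrow.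

At the saddle point the reacting atoms C8, H8a and H8b form a ring of three atoms. Both hydrogens come from the same carbon, so nothing else in the molecule has to take part in that ring.

Now the questions we can put on the board. How high is the climb to that three-membered arrangement? And how much does the answer move when the same structures are handed to another level of theory? We fix our convention: barriers are counted from the minimum at the reactant end of the path; unless something else is named they are given in electronic energy, in the gas phase, at B3LYP-D3(BJ)/def2-SVP.

The saddle point and the minima on its two sides were optimised once, and every other level is a single point on them. For the climb, the calculation tells us that with the saddle point and the minima on both sides kept as optimised at B3LYP-D3(BJ)/def2-SVP, the barrier in electronic energy above the minimum at the reactant end of the path in the gas phase comes to 91.1 kcal/mol at B3LYP/def2-SVP, 93.4 kcal/mol at ωB97M-V/def2-TZVP and 90.3 kcal/mol at B3LYP-D3(BJ)/def2-SVP.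

We take the levels one functional after another. What does the dispersion term do within the one functional? Here at B3LYP-D3(BJ)/def2-SVP, in electronic energy, the D3(BJ) dispersion term moves the barrier, counted from the minimum at the reactant end of the path, by 0.8 kcal/mol, which counts as about the same.

Next comes the change of functional and basis set, and going from B3LYP-D3(BJ)/def2-SVP to ωB97M-V/def2-TZVP//B3LYP-D3(BJ)/def2-SVP, in electronic energy in the gas phase, raises the barrier, counted from the minimum at the reactant end of the path, by 3.1 kcal/mol.

What about the energy of the product pair against the reactant? For the geometry's own level the calculation gives a reaction energy of 79.0 kcal/mol in electronic energy between the minima at the two ends of the path at B3LYP-D3(BJ)/def2-SVP in the gas phase. With the dispersion term left off it gives a reaction energy of 78.7 kcal/mol in electronic energy between the minima at the two ends of the path at B3LYP/def2-SVP//B3LYP-D3(BJ)/def2-SVP in the gas phase. For the remaining level we write down a reaction energy of 76.0 kcal/mol in electronic energy between the minima at the two ends of the path at ωB97M-V/def2-TZVP//B3LYP-D3(BJ)/def2-SVP in the gas phase.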